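`C/[N:4]=[N+:6](\C)[N-:9]C(=O)C(F)(F)F.CO/[CH:5]=[CH:1]/C>>CO[C@@H:5]1[N:4](C)[N:6](C)[N:9](C(=O)C(F)(F)F)[C@H:1]1C`

`CC(=O)[N-:9]/[N+:6](C)=[N:4]/C.CO/[CH:5]=[CH:1]/C>>CO[C@@H:5]1[N:4](C)[N:6](C)[N:9](C(C)=O)[C@H:1]1C`

As drawn, from left to right, either reaction is a 1,3-dipolar cycloaddition of an azimine to an alkene.

The single change between the two structures is the group on N9: a trifluoroacetyl group in the trifluoroacetyl member, an acetyl group in the acetyl member. In both, the carbonyl carbon of this group is bonded directly to N9. The trifluoromethyl group of the trifluoroacetyl member stands on that carbonyl carbon, at the place of the methyl group of the acetyl member. The rest of the azimine is identical in the two members: a chain of three nitrogens in which N4 bears a methyl group and is doubly bonded to N6, N6 bears a methyl group and a formal positive charge, and N9 bears a formal negative charge. The alkene partner is also identical, the enol ether methoxypropene, trans as drawn, with a methoxy group on C5 and a methyl group on C1. In both members two bonds form, N4-C5 and N9-C1, joining the ends of the nitrogen chain to the two alkene carbons. No bond breaks outright. C5-C1 drops to a single bond, and N4-N6 drops to a single bond. The changed group therefore sits on an atom that gains a bond. Each product is a neutral, saturated five-membered triazolidine ring with methyl groups on N4 and N6, the methoxy group on C5, the methyl group on C1 and the member's own group on N9.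

The numbers compared are barriers at B3LYP-D3(BJ)/def2-SVP in the gas phase; for either member a barrier is the height above the separated molecules; at 1.0 kcal/mol or less a gap counts as too close to call; the geometries come from B3LYP-D3(BJ)/def2-SVP for both kinds of energy, the harmonic frequencies from the same level; 298.15 K and 1 atm, ideal gas, are the conditions of the free energies; two freely moving molecules have become one body at the saddle point, which trades translation and rotation for vibration, and the free energy counts this trade where the electronic energy does not.

The trifluoroacetyl member's barrier stands at 4.7 kcal/mol and the acetyl member's at 7.1 kcal/mol in electronic energy; the gap is 2.4 kcal/mol, and the lower barrier is the trifluoroacetyl member's.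

In free energy one finds a barrier of 20.0 kcal/mol for the trifluoroacetyl member and of 22.8 kcal/mol for the acetyl member: the two lie 2.8 kcal/mol apart, and the trifluoroacetyl member has the lower barrier.

Going from electronic energy to free energy, the barrier of the trifluoroacetyl member moves by +15.3 kcal/mol, that of the acetyl member by +15.7 kcal/mol; the gap, the acetyl member's barrier less the trifluoroacetyl member's, goes from +2.4 kcal/mol to +2.8 kcal/mol: a move of 0.4 kcal/mol.

Over 192 counted pairs, made of 165 reactions of this class, 15.6 kcal/mol is the median size of a barrier's move and 0.5 kcal/mol that of a gap's; eight of ten gaps move by 0.9 kcal/mol or less; among the 120 pairs with a called gap in electronic energy the order is the same in free energy for 101, the other way round for none and too close to call for 19; this pair is among those counted.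

If a further pair of this class is in question, the gap in electronic energy carries over to free energy as it is, within 0.9 kcal/mol in eight cases of ten; a single barrier is another matter: its median move, 15.6 kcal/mol, is at least twice the gap's, 0.5 kcal/mol; the 0.9 kcal/mol comes from the spread of the gaps' moves and says nothing of the error of the harmonic treatment.

The gap of this pair moves by 0.4 kcal/mol, which lies within the 0.9 kcal/mol that covers eight cases of ten; the trifluoroacetyl member has the lower barrier in electronic energy and in free energy alike: the order holds.

How often such an estimate holds was counted on some computed cases of the class; for further cases it may hold less often.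

B3LYP-D3(BJ)/def2-SVP puts the electronic barriers too low: on the same geometries ωB97M-V/def2-TZVP gives 13.4 kcal/mol for the trifluoroacetyl member and 13.9 kcal/mol for the acetyl member. By those values the two barriers are too close to rank. In free energy, by the same corrections as above, they become 28.7 kcal/mol for the trifluoroacetyl member and 29.6 kcal/mol for the acetyl member, so there the two barriers are too close to rank.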